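What happens, bond by bond, in `C[C:4](=[O:9])[O:6][CH2:8][C@@H:7](C)c1ccc(F)cc1>>C[C:4]([OH:9])=[O:6].C[C:7](c1ccc(F)cc1)=[CH2:8]`, and how high is the barrier?

Good question, and the drawing gets us a good part of the way. C8 is a methylene carbon bonded to the ester oxygen O6. Next to it stands C7, which bears a methyl group, a fluorophenyl ring and the hydrogen H7. O6 is joined to C4, and C4 carries a methyl group and the carbonyl oxygen O9. The step drawn here, read from left to right, is an ester pyrolysis (syn elimination of an acid from a carboxylic or carbonic ester). Comparing the two sides, H7-O9 forms while H7-C7 and C8-O6 break. In the drawing, C7-C8 rises to a double bond, O6-C4 rises to a double bond and C4-O9 drops to a single bond.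

Now to what one might foresee from these structures alone. The forecaster mistakenly reasoned that C7 would take on partial positive character, which in an ester pyrolysis builds up on the carbon that loses the ester oxygen, here C8. On that mistaken premise, the ring and the methyl group on C7 should stabilise that charge and bring the barrier down. The para fluorine should change little. The forecaster argued that C8-O6 would change before H7-O9, since O9 would be only weakly basic and the leaving group would be good. The forecaster thought that the supposed charge at C7 would then make H7 acidic. The forecaster judged that the transition state would be central. It concluded that the path would run in a single stage with no intermediate.

Let us walk along the path. Unless something else is named, barriers are counted from the minimum at the reactant end of the path and given in electronic energy, in the gas phase, at B3LYP-D3(BJ)/def2-SVP. By bond order is meant the Wiberg bond order in the IAO basis, by charge the IAO charge.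

Watch H7 with its neighbours O9 and C7, along with C8-O6: 23% into the stretch of the path in which the bonds change, the electronic energy at B3LYP-D3(BJ)/def2-SVP in the gas phase stands at 19.3 kcal/mol above the minimum at the reactant end of the path; H7-O9 is 1.73 Å long (bond order 0.06), H7-C7 is 1.09 Å long (0.83), C8-O6 is 1.48 Å long (0.89).

Where does the transition state lie? 71% of the stretch of the path in which the bonds change lies before the transition state. The blind forecast that the transition state would be central holds: judged by how far the bond changes have come at the transition state, 53% on average (under 40% early, over 60% late), the transition state is central; the per cent of the stretch says where it lies on the way, which is another measure.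

How high is that point? The calculation gives a barrier of 51.5 kcal/mol above the minimum at the reactant end of the path, in electronic energy at ωB97M-V/def2-TZVP//B3LYP-D3(BJ)/def2-SVP in the gas phase. The path's own figure is a barrier of 46.7 kcal/mol above the minimum at the reactant end of the path, in electronic energy at B3LYP-D3(BJ)/def2-SVP in the gas phase. The blind forecast of 38.0 kcal/mol for the barrier in electronic energy above the minimum at the reactant end of the path at B3LYP-D3(BJ)/def2-SVP in the gas phase was 8.7 kcal/mol too low.

Do the bonds change together or one after the other? Along the path H7-C7 and H7-O9 change together. For the carbon-oxygen bond, C8-O6 is half changed at 70% of the stretch of the path in which the bonds change. The blind forecast that C8-O6 would change before H7-O9 along the path stays open: the calculation does not settle it. As for the course of the path, the forecast that the path would run in one stage holds: the path has a single stage.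

Turn now to H7 and to the gap at C8-O6: 98% into the stretch of the path in which the bonds change, the electronic energy at B3LYP-D3(BJ)/def2-SVP in the gas phase stands at 27.1 kcal/mol above the minimum at the reactant end of the path; H7-O9 is 0.98 Å long (bond order 0.76), H7-C7 is 1.85 Å long (0.06), C8-O6 is 2.19 Å long (0.09). At 98% of that stretch the path is not yet at its end: the energy there lies 19.7 kcal/mol above the minimum at the product end of the path. The calculation arrives at a reaction energy of 7.4 kcal/mol between the minima at the two ends of the path, in electronic energy at B3LYP-D3(BJ)/def2-SVP in the gas phase.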